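`C[C:9](=O)[C:6](C)(C)/[C:2](C)=[CH:8]/O`

Two bonds have to be made, C6-C8 and C9-C2, and one has to go, C6-C9. The whole step is `C[C:9](=O)[C:6](C)(C)/[C:2](C)=[CH:8]/O>>C[C:9](=O)[C@:2]1(C)[C@@H:8](O)[C:6]1(C)C`.

What sits where in the reactant `C[C:9](=O)[C:6](C)(C)/[C:2](C)=[CH:8]/O`? C9 is the carbonyl carbon of an acetyl group. It is bonded to C6, a carbon that bears two methyl groups. C6 is bonded in turn to C2, which bears one methyl group and is double-bonded to C8. C8 bears a hydrogen and a hydroxyl group.

What does the product `C[C:9](=O)[C@:2]1(C)[C@@H:8](O)[C:6]1(C)C` show? The acetyl group stands on C2. The three carbons C2, C6 and C8 make up a three-membered ring, closed by the new bond C6-C8. The bond C2-C8 drops to a single bond. So the acetyl group changes its place from C6 to the neighbouring C2, and the carbon that it leaves takes hold of the other alkene carbon.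

Which atoms take part at the saddle point? C9, C6, C8 and C2 form a ring of four reacting atoms there.

How long are the three changing bonds in that picture? The calculation gives 1.97 Å for C6-C8 and 1.64 Å for C9-C2 and 1.58 Å for C6-C9 at the transition state. C9 is thus held by both C6 and C2 at once.

How is the change in each bond counted? A word on the measure: the charges are IAO charges and the bond orders are of Wiberg's kind, in the IAO basis, at B3LYP-D3(BJ)/def2-SVP on the data set's geometries.

How far has each of the two new bonds come? By that measure C9-C2 stands at 75% of its change in bond order at the transition state, while C6-C8 stands at 49% of its change in bond order.

And the bond that has to break? Here C6-C9 stands at 13% of its change in bond order, and at the transition state, C6-C9 is less advanced than C9-C2.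

What has become of the double bond? The calculation gives a bond order of 1.29 for C2-C8 at the transition state.

Does the saddle point look like the reactant or like the product? On the whole, the three forming and breaking bonds have made 46% of their change in bond order on average at the transition state, and the saddle point is central.

Does the acetyl carbon carry charge while it is shared between two carbons? The calculation puts 0.30 e on C9 at the transition state, next to 0.09 e on C6 and 0.01 e on C2.

Now the energies need a convention: unless something else is named, an energy here is an electronic energy at B3LYP-D3/TZVP in the gas phase, and a barrier is counted from the reactant as the data set optimised it on its own. Bond orders and charges are ours, at B3LYP-D3(BJ)/def2-SVP on the geometries of the RGD1 data set; the energies are that set's own, at B3LYP-D3/TZVP; the set assigned the saddle point to this reaction with a trained classifier, and it reports no path followed from it at a DFT level.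

How high is the barrier? The calculation gives a barrier of 74.0 kcal/mol in electronic energy at B3LYP-D3/TZVP in the gas phase (above the reactant as the data set optimised it on its own).

How do the two sides compare? The calculation gives a 7.4 kcal/mol reaction energy in electronic energy at B3LYP-D3/TZVP in the gas phase (between the molecules of the two sides, each as the data set optimised it on its own).

And the way back, from the cyclopropanol to the open enol? For that the calculation gives a 66.6 kcal/mol reverse barrier in electronic energy at B3LYP-D3/TZVP in the gas phase (above the product as the data set optimised it on its own).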